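In `CC(C)[N:4]=[N+:3]=[N-:2].FC(F)C[C:5]#[CH:6]>>CC(C)[n:4]1[n:3][n:2][cH:6][c:5]1CC(F)F` the bonds to be made are N4-C5 and N2-C6, and the drawing shows none that must be broken outright. What has to be checked on the structures? N4 is the azide nitrogen that carries the isopropyl group, and N2 is the terminal nitrogen of the azide. C5 is the alkyne carbon that carries the chain ending in the two fluorines, and C6 is the alkyne carbon with the hydrogen. So the product is a five-membered ring of N4, N3, N2, C6 and C5, with the isopropyl group on N4 and the chain on C5.

The step drawn here, read from left to right, is a 1,3-dipolar cycloaddition of an azide to an alkyne.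

The saddle point and the minima on both sides were optimised at B3LYP-D3(BJ)/def2-SVP, and each other level is a single point on those geometries. A sceptic then has two things to ask. How high is the barrier of this step, and how far does that number differ from level to level? Unless the sentence names something else, read every energy as electronic energy at B3LYP-D3(BJ)/def2-SVP in the gas phase and every barrier as measured from the separated molecules.

The differences come before the barriers themselves. The first check is the level whose name opens like the geometry's own: going from B3LYP-D3(BJ)/def2-SVP to B3LYP/6-31G(d)//B3LYP-D3(BJ)/def2-SVP, in electronic energy in the gas phase, raises the barrier, counted from the separated molecules, by 5.7 kcal/mol. Next comes a level with a new name: going from B3LYP-D3(BJ)/def2-SVP to ωB97X-D/def2-SVP//B3LYP-D3(BJ)/def2-SVP, in electronic energy in the gas phase, raises the barrier, counted from the separated molecules, by 4.1 kcal/mol. With that name kept and another basis set in place, going from B3LYP-D3(BJ)/def2-SVP to ωB97X-D/6-311+G(d,p)//B3LYP-D3(BJ)/def2-SVP, in electronic energy in the gas phase, raises the barrier, counted from the separated molecules, by 6.8 kcal/mol. One name remains: going from B3LYP-D3(BJ)/def2-SVP to ωB97M-V/def2-TZVP//B3LYP-D3(BJ)/def2-SVP, in electronic energy in the gas phase, raises the barrier, counted from the separated molecules, by 7.0 kcal/mol.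

With the shifts known, what has to be known is each barrier itself, taken in the same order of levels. The calculation starts from a barrier of 12.1 kcal/mol above the separated molecules, in electronic energy at B3LYP-D3(BJ)/def2-SVP in the gas phase. Then comes a barrier of 17.8 kcal/mol above the separated molecules, in electronic energy at B3LYP/6-31G(d)//B3LYP-D3(BJ)/def2-SVP in the gas phase. Next stands a barrier of 16.2 kcal/mol above the separated molecules, in electronic energy at ωB97X-D/def2-SVP//B3LYP-D3(BJ)/def2-SVP in the gas phase. The series goes on with a barrier of 18.9 kcal/mol above the separated molecules, in electronic energy at ωB97X-D/6-311+G(d,p)//B3LYP-D3(BJ)/def2-SVP in the gas phase. It closes with a barrier of 19.1 kcal/mol above the separated molecules, in electronic energy at ωB97M-V/def2-TZVP//B3LYP-D3(BJ)/def2-SVP in the gas phase.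

One thing remains to ask: how much energy separates the two sides of the step? The step carries a reaction energy of -76.8 kcal/mol between the separate, relaxed molecules of the two sides, in electronic energy at B3LYP-D3(BJ)/def2-SVP in the gas phase. Then comes a reaction energy of -71.0 kcal/mol between the separate, relaxed molecules of the two sides, in electronic energy at B3LYP/6-31G(d)//B3LYP-D3(BJ)/def2-SVP in the gas phase. Next stands a reaction energy of -83.9 kcal/mol between the separate, relaxed molecules of the two sides, in electronic energy at ωB97X-D/def2-SVP//B3LYP-D3(BJ)/def2-SVP in the gas phase. The series goes on with a reaction energy of -76.9 kcal/mol between the separate, relaxed molecules of the two sides, in electronic energy at ωB97X-D/6-311+G(d,p)//B3LYP-D3(BJ)/def2-SVP in the gas phase. It closes with a reaction energy of -75.7 kcal/mol between the separate, relaxed molecules of the two sides, in electronic energy at ωB97M-V/def2-TZVP//B3LYP-D3(BJ)/def2-SVP in the gas phase.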